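The reactant `C/[N:5]=[CH:4]\[C:8](N)=[O:1]` is a chain of four reacting atoms: N5, C4, C8 and O1. N5 is an imine nitrogen that carries a methyl group and is doubly bonded to C4, a carbon with one hydrogen. C4 is singly bonded to C8, which bears an amino group and the doubly bonded oxygen O1. In the product `C[n:5]1[cH:4][c:8](N)[o:1]1` the same four atoms make up a four-membered ring, with the methyl group still on N5 and the amino group still on C8. One bond is new, N5-O1, which forms between the two ends of the chain. As drawn, C4-N5 drops to a single bond, C8-O1 drops to a single bond, and C8-C4 rises to a double bond. With labels the step reads `C/[N:5]=[CH:4]\[C:8](N)=[O:1]>>C[n:5]1[o:1][c:8](N)[cH:4]1`.

From the structures alone, the forecaster reasoned that this is a ring closure of a conjugated four-atom chain in which the two double bonds are rearranged into the new single bond and one ring double bond. It expected a single transition state and a path with no intermediate. The forecaster argued that the small ring should be a poor product, mistaking it for a cyclic four-electron system, whereas the ring double bond and a lone pair each from N5 and O1 formally make six π electrons. It reasoned that the new bond joins two electronegative atoms with repelling lone pairs and would therefore be weak. The forecaster thought that two double bonds to heteroatoms and the conjugation of the amino group with the carbonyl group would be given up in exchange. Because the product should lie above the reactant, the forecaster concluded that the transition state would look like the product. The barrier was expected to stand above usual pericyclic values and close to the cost of building the ring.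

The path can now be followed from the reactant end to the product end, with the distance between the two chain ends as the thing to watch. Two conventions come first: what follows is electronic energy at B3LYP-D3(BJ)/def2-SVP in the gas phase wherever nothing else is named, with each barrier counted from the minimum at the reactant end of the path, and bond orders are Wiberg bond orders in the IAO basis. On the reactant side of the saddle point the question is how close nitrogen and oxygen stand and what that costs: 27% into the stretch of the path in which the bonds change, the electronic energy at B3LYP-D3(BJ)/def2-SVP in the gas phase stands at 79.6 kcal/mol above the minimum at the reactant end of the path; N5-O1 is 2.00 Å long (bond order 0.26). Where does the top of the path lie? In the calculation, the transition state lies at 52% of the stretch of the path in which the bonds change. The energy at that point amounts to a barrier of 86.5 kcal/mol in electronic energy above the minimum at the reactant end of the path at B3LYP-D3(BJ)/def2-SVP in the gas phase. A single-point energy on the same geometries gives a barrier of 85.6 kcal/mol in electronic energy above the minimum at the reactant end of the path at ωB97M-V/def2-TZVP//B3LYP-D3(BJ)/def2-SVP in the gas phase. On the height of the barrier, the blind forecast of 42.0 kcal/mol for the barrier in electronic energy above the minimum at the reactant end of the path at B3LYP-D3(BJ)/def2-SVP in the gas phase lies 44.5 kcal/mol under the calculated value. Beyond the saddle point the ring is what remains to be looked at, near the end of the stretch: 94% into the stretch of the path in which the bonds change, the electronic energy at B3LYP-D3(BJ)/def2-SVP in the gas phase stands at 77.3 kcal/mol above the minimum at the reactant end of the path; N5-O1 is 1.62 Å long (bond order 0.87). As to the position of the saddle point, the blind forecast that the transition state would be late holds: judged by how far the bond changes have come, the transition state is late. The forecast that the path would run in one stage holds: along the path the bonds change in one stage.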